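The question is which bonds form and which break in the step `c1cc([Se:5]c2ccncc2)ccn1.FC(F)(F)[C:8](=[O:4])[O:1][OH:6]>>c1cc([Se:5](c2ccncc2)=[O:6])ccn1.FC(F)(F)[C:8]([OH:4])=[O:1]`.

Se5 in `c1cc([Se]c2ccncc2)ccn1` carries two pyridine rings, each attached at the ring carbon opposite the ring nitrogen. In the partner `[O:4]=[C:8]([O:1][OH:6])C(F)(F)F`, C8 is the carbonyl carbon and bears the trifluoromethyl group, with O4 as its doubly bonded oxygen. O1 links C8 to O6 through the peroxide bond, and O6 is the terminal oxygen, carrying H6. As drawn, from left to right, this step is an oxidation of a selenide to the selenoxide by a peracid.

On the product side stand the selenoxide `[O:6]=[Se:5](c1ccncc1)c1ccncc1` and trifluoroacetic acid `[O:1]=[C:8]([OH:4])C(F)(F)F`. Two bonds are new: Se5-O6, which joins the selenium to the terminal peroxide oxygen, and H6-O4, which puts the hydrogen on what was the carbonyl oxygen of the peracid. Two bonds are gone: the peroxide bond O6-O1 and the bond O6-H6. O6 therefore belongs to the peracid on one side and to the selenium on the other, where it is drawn with a double bond to Se5 and has no other partner. H6 stays within the peracid unit, on O6 in the reactant and on O4 in the acid. The two oxygens on C8 exchange their roles as drawn: O1-C8 rises to a double bond, and C8-O4 drops to a single bond. O1 becomes the carbonyl oxygen of the acid, and O4 becomes its hydroxyl oxygen.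

In this class two molecules become two others; each reaction energy is the difference between the separate, relaxed molecules of the two sides: what the product side has, less what the reactant side has; energies, geometries and harmonic frequencies alike come from B3LYP-D3(BJ)/def2-SVP, gas phase. This step has an electronic reaction energy of -26.4 kcal/mol; with zero-point energy it stands at -26.6 kcal/mol: a correction of -0.2 kcal/mol. Zero-point energy is what vibrations hold even at absolute zero: the correction is the product side's zero-point energy less the reactant side's. Taking every class together, over 2,488 computed steps in which two molecules become two others, none larger than 24 non-hydrogen atoms, the correction has a median of +1.2 kcal/mol, and four in five lie between -0.2 kcal/mol and +1.8 kcal/mol; without a class to go by, the rule by the count of molecules gives the estimate: the electronic reaction energy itself, with a margin of 1.8 kcal/mol. A step run backwards has the opposite correction, though, so that estimate holds only for steps like those counted. In this class by itself 48 steps are counted: a median correction of -0.3 kcal/mol, with four in five from -0.5 kcal/mol to -0.1 kcal/mol; this step's own correction lies inside that range. On a further step of the class the estimate of the reaction energy with zero-point energy is its electronic reaction energy less 0.3 kcal/mol, with a margin of 0.2 kcal/mol, and at least four in five of the counted corrections lie that near the median; such a margin covers the correction alone and says nothing of how accurate either reaction energy is; 0.2 kcal/mol on a median correction of 0.3 kcal/mol: more than half: what the class adds for a further step is the direction of the correction more than a number. On this step the rule by the count of molecules adds nothing: -26.4 kcal/mol against -26.6 kcal/mol computed, 0.2 kcal/mol apart, inside the count's margin of 1.8 kcal/mol. The class's rule on this step: -26.4 kcal/mol less 0.3 kcal/mol gives -26.7 kcal/mol, which lies 0.1 kcal/mol from the computed -26.6 kcal/mol, inside the class's margin of 0.2 kcal/mol; the nearer estimate is the class's.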